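Start with what hangs on the four reacting carbons of `C/[CH:7]=[CH:1]\[C:3](N)=[C:5](O)O`. C7 carries a methyl group and a hydrogen. C1 carries only a hydrogen. C3 carries the amino group, and C5 carries two hydroxyl groups. The four carbons are joined in a chain that runs from C7 through C1 and C3 to C5, drawn with double bonds at both ends. In `C[CH:7]1[C:5](O)(O)[C:3](N)=[CH:1]1` the two chain ends are joined, so a ring of four carbons results. C5-C7 forms. C5-C3 drops to a single bond, C3-C1 rises to a double bond, and C1-C7 drops to a single bond. In the product C5 is a saturated carbon that still holds both hydroxyl groups, and the amino group sits on the one remaining double bond.

What would one make of this from the drawings alone? The forecaster reasoned that a single new bond made in one twisting motion of the two chain ends should leave no room for an intermediate. It expected the closure to cost energy, since the hydroxyl and amino groups would give up their conjugation with the whole chain and a four-membered ring would have to be paid for as well. The forecaster pictured the barrier as the barrier of the reverse opening plus that energy cost. The forecaster argued that the new bond would only develop once the ends had rotated a long way round, so the transition state should look like the ring.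

To follow the path, two conventions are needed: bond orders are Wiberg bond orders in the IAO basis, and energies are given in electronic energy at B3LYP-D3(BJ)/def2-SVP in the gas phase, unless something else is named, and a barrier is counted from the minimum at the reactant end of the path.

The thing to watch is the distance between the two chain ends. Where the bond changes start, at 1% of the stretch of the path in which the bonds change the electronic energy at B3LYP-D3(BJ)/def2-SVP in the gas phase is 32.7 kcal/mol above the minimum at the reactant end of the path, with C5-C7 at 2.67 Å (bond order 0.10). The next place to look at the same pair of atoms is close to the top of the profile, where at 49% of that stretch the energy is 48.1 kcal/mol, with C5-C7 at 2.22 Å (bond order 0.47).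

How high is the top itself? For the closure the calculation gives a 48.2 kcal/mol barrier in electronic energy above the minimum at the reactant end of the path at B3LYP-D3(BJ)/def2-SVP in the gas phase. A single-point energy on the same geometries gives a 48.8 kcal/mol barrier in electronic energy above the minimum at the reactant end of the path at ωB97M-V/def2-TZVP//B3LYP-D3(BJ)/def2-SVP in the gas phase. On the height of the barrier: the blind forecast of 39.0 kcal/mol for the barrier in electronic energy above the minimum at the reactant end of the path at B3LYP-D3(BJ)/def2-SVP in the gas phase came out 9.2 kcal/mol too low.

Where along the bond changes does the top lie? On the position: the blind forecast that the transition state would be late does not hold: judged by how far the bond changes have come, the transition state is central.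

That leaves the form of the profile between the open chain and the ring. On that: the forecast that the path would run in one stage holds: the path has a single stage.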